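Which groups sit at the reacting atoms of `C[C:5]#[N+:2][N-:4]c1ccc(F)cc1.c1csc([CH:1]=[O:7])c1>>C[C:5]1=[N:2][N:4](c2ccc(F)cc2)[C@@H:1](c2cccs2)[O:7]1`? A methyl group sits on C5 and a para-fluorophenyl group on N4. The aldehyde carbon C1 bears a hydrogen and a thiophene ring, joined through the ring carbon next to sulfur. As drawn, from left to right, this step is a 1,3-dipolar cycloaddition of a nitrile imine to a carbonyl group.

What are the two molecules on the left? One is `C[C:5]#[N+:2][N-:4]c1ccc(F)cc1`, an open chain of C5, N2 and N4, with a triple bond between C5 and N2 and a single bond between N2 and N4. N2 carries a formal positive charge and N4 a formal negative charge. The other is `[O:7]=[CH:1]c1cccs1`, in which C1 and O7 are joined by a double bond.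

What stands on the right? The product `C[C:5]1=[N:2][N:4](c2ccc(F)cc2)[C@@H:1](c2cccs2)[O:7]1` is one molecule with no formal charges, built on a ring of five atoms: two carbons, two nitrogens and one oxygen. C5 is bonded to N2, N2 to N4, N4 to C1, C1 to O7 and O7 back to C5.

Which bonds are new, and which are gone? Two bonds form, C5-O7 and N4-C1. No bond breaks as drawn. C5-N2 is triple on the left and double on the right, and O7-C1 drops to a single bond.

What does each reacting atom carry on the product side? N4 has three single bonds, to N2, to C1 and to the para-fluorophenyl group. C1 has four different partners: hydrogen, the thiophene ring, N4 and O7. The product is drawn with one configuration at this stereocentre.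

The energies are electronic, in the gas phase; both levels are run on one set of geometries, from B3LYP-D3(BJ)/def2-SVP; a reaction energy is the difference between the separate, relaxed molecules of the two sides. The reaction energy of this step is -40.3 kcal/mol at B3LYP/def2-SVP, -49.0 kcal/mol at B3LYP-D3(BJ)/def2-SVP, a shift of -8.7 kcal/mol. Among the 80 steps counted for this class, the median shift is -6.5 kcal/mol, with eight of ten between -8.6 kcal/mol and -4.4 kcal/mol; this step is among those counted and lies under that span. With a further step of this class in hand, take 6.5 kcal/mol off its reaction energy at B3LYP/def2-SVP to estimate the one at B3LYP-D3(BJ)/def2-SVP, usually to within 2.1 kcal/mol (how far that span reaches from its median); such a margin covers the move from one level to the other and says nothing of the error left at the second. For this step the rule yields -40.3 kcal/mol less 6.5 kcal/mol, that is -46.8 kcal/mol; at B3LYP-D3(BJ)/def2-SVP the calculation gives -49.0 kcal/mol, 2.2 kcal/mol away, outside the margin; the rule aside, 8.7 kcal/mol separates the value at B3LYP/def2-SVP from the value at B3LYP-D3(BJ)/def2-SVP.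

How often such an estimate holds was counted on some computed cases of the class; for further cases it may hold less often.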